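What the forecaster could see was the drawn reaction, `O=[C:1]1[O:7][CH2:4][C@@H:6]1O>>[O:7]=[CH2:4].O=[C:1]=[CH:6]O`, and the list of bonds that change. What it could not see was any number of the calculation: no energy, no length, no bond order. The reactant `O=[C:1]1[O:7][CH2:4][C@@H:6]1O` is a four-membered ring lactone with a hydroxyl group on C6. In that ring C1 is the carbonyl carbon, O7 the ring oxygen, C4 the methylene carbon, and C6 sits between C4 and C1. On the product side stand `[CH2:4]=[O:7]` and `O=[C:1]=[CH:6]O`. Two ring bonds go: C6-C4 breaks and O7-C1 breaks. What is left of the ring changes as well: C6-C1 rises to a double bond and C4-O7 rises to a double bond.

The forecaster reasoned that the two products would cost more energy than opening the small ring gives back. It expected the back reaction, ketene plus aldehyde without a catalyst, to carry a barrier of its own. The forecaster reasoned that the forward barrier should be the energy cost of the step with that back barrier set upon it. The hydroxyl group on C6 was expected to help only slightly.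

For the geometry, the forecaster pictured the step from the product side. It thought that O7 would attack C1 as the electrophilic carbon of the ketene, and that the carbon-carbon bond would be the weaker contact of the two. For the cleavage the forecaster concluded that C6-C4 should be the more stretched bond at the saddle point, and that O7-C1 should be lengthened but remain partly bonded. The forecaster judged that a step so costly in energy should have a late transition state.

The data set of Grambow, Pattanaik and Green reports no path followed down from this saddle point; it checked that the motion of the imaginary mode fits the bonds that change. The saddle point and the energies at ωB97X-D3/def2-TZVP are the set's: electronic energies in the gas phase, each side as the set optimised it, the molecules of a side together as one complex. Ours, at B3LYP-D3(BJ)/def2-SVP on the set's geometries, are the bond orders (Wiberg, IAO basis), the IAO charges and any energy named at that level.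

The carbon-carbon bond comes up for inspection as the opening item. The ring has a C6-C4 distance of 1.53 Å in the reactant, and the saddle point shows a C6-C4 distance of 2.23 Å at the transition state. On this length, the forecast of 2.30 Å for C6-C4 is 0.07 Å longer than the calculated value and counts as a hit. The lactone bond between the ring oxygen and the carbonyl carbon is the other one to check. Here the optimised structures have an O7-C1 distance of 1.36 Å in the reactant and an O7-C1 distance of 1.95 Å at the transition state. The forecast of 1.75 Å for O7-C1 is 0.20 Å shorter than the calculated value.

Bond orders say how much bonding remains in the four-atom ring of reacting atoms: the bond order of C6-C4 at the transition state, 0.30, and that of O7-C1, 0.31, are about the same. The two bonds that gain order show a C6-C1 bond order of 1.34 at the transition state and a C4-O7 bond order of 1.50. As shares of the whole change, C6-C4 has made 70% of its change in bond order, and O7-C1 has made 71% of its change in bond order. As to where the saddle point sits between ring and fragments: the blind forecast that the transition state would be late holds: the transition state is late.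

Now the energies. The cleavage has a reaction energy that comes to 43.7 kcal/mol. For the way back, the calculation finds an 18.6 kcal/mol reverse barrier above the products' complex. The forward climb comes out as a barrier of 62.3 kcal/mol above the reactant. For that figure, the blind forecast of 62.0 kcal/mol for the barrier lies 0.3 kcal/mol under the calculated value and counts as a hit.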